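`c1ccc(/[C:6]([CH:1]=[CH2:2])=[CH:8]/[CH:4]=[CH:5]\[CH3:11])cc1>>c1ccc([C:6](=[CH:1]/[CH3:2])/[CH:8]=[CH:4]\[CH:5]=[CH2:11])cc1`

`C/[C:6]([CH:1]=[CH2:2])=[CH:8]/[CH:4]=[CH:5]\[CH3:11]>>C[C:6](=[CH:1]/[CH3:2])/[CH:8]=[CH:4]\[CH:5]=[CH2:11]`

The two reactions shown share their class: either one, taken from left to right as drawn, is a [1,7]-sigmatropic hydrogen shift.

The single change between the two structures is the group on C6: a phenyl ring in the phenyl member, a methyl group in the methyl member. On the left-hand side of each reaction stands an open chain of seven carbons, in the sequence C2, C1, C6, C8, C4, C5, C11, with a methylene end at C2 and a methyl end at C11 that carries H11. On the right-hand side stands an isomer on the same chain with the ends exchanged: C2 is the methyl end, bearing the former H11, and C11 the methylene end. The bond changes are the same for both members. H11-C2 forms and H11-C11 breaks. C11-C5, C4-C8 and C6-C1 each rise to a double bond, while C5-C4, C8-C6 and C1-C2 each drop to a single bond. The varied group is bonded to C6 on both sides, and C6 is itself an atom whose bonds change: it is doubly bonded to C8 on the left-hand side and to C1 on the right-hand side. C6 stands two bonds from C2 and four bonds from C11, the two carbons between which H11 changes partner.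

The reaction energies compared are electronic ones, from the single level B3LYP-D3(BJ)/def2-SVP; for both members the reaction energy is taken between the reactant and the product, each at its lowest located minimum, right-hand side less left-hand side; reaction energies are ranked with their signs, the more negative being the lower, and not ranked at 1.0 kcal/mol or less apart; the same structures, those optimised in the gas phase, are used in both media. The reaction energies in the gas phase are 1.5 kcal/mol (the phenyl member) and 3.1 kcal/mol (the methyl member); the two differ by 1.6 kcal/mol, with the phenyl member the lower. The phenyl member has a reaction energy of 1.8 kcal/mol in a conductor-like polarizable continuum model of acetonitrile, the methyl member one of 3.2 kcal/mol, so that the phenyl member lies 1.4 kcal/mol lower. The methyl member's reaction energy less the phenyl member's equals the energy of an exchange on paper, in which the methyl member's reaction runs forwards and the phenyl member's backwards. From the gas phase to the conductor-like model of acetonitrile, +0.3 kcal/mol is the shift of the phenyl member's reaction energy and +0.1 kcal/mol that of the methyl member's: the difference goes from +1.6 kcal/mol to +1.4 kcal/mol, a change of 0.2 kcal/mol. The count for this class covers 140 pairs built from 63 reactions: this change of medium shifts a reaction energy by 0.2 kcal/mol and the difference within a pair by 0.2 kcal/mol, median sizes; in eight pairs out of ten the difference changes by at most 0.6 kcal/mol; ranking is possible in the gas phase for 90 pairs: in the conductor-like model of acetonitrile the ranking comes out the same in 87, opposite in none, too close to call in 3; this pair is part of that count. In the case of one more pair from this class, the difference in the gas phase serves as the estimate in the conductor-like model of acetonitrile, to within 0.6 kcal/mol eight times out of ten; in 87 of the 90 ranked pairs the lower member stays the same; in this class one reaction energy alone shifts no more than a difference changes: 0.2 kcal/mol against 0.2 kcal/mol in the median; whether the continuum model is right in itself, these counts do not say. The rule, applied to this pair, misses by 0.2 kcal/mol, within the 0.6 kcal/mol allowed; and the phenyl member keeps the lower reaction energy from the gas phase to the conductor-like model of acetonitrile.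

How often such an estimate holds was counted on some computed cases of the class; for further cases it may hold less often.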